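Bonds to account for in `Fc1c(F)c(F)c([C:3]#[CH:1])c(F)c1F.C1CO[BH:8]O1>>Fc1c(F)c(F)c([C:3](=[CH2:1])[B:8]2OCCO2)c(F)c1F`: C3-B8 forms, C1-H8 forms, B8-H8 breaks. C3-C1 is drawn triple on the left and double on the right. As drawn, from left to right, this step is a hydroboration of an alkyne by a free monomeric borane, boron and hydrogen adding to one side over four centres. Partner A is `[CH:1]#[C:3]c1c(F)c(F)c(F)c(F)c1F`, which bears C1 and C3, and partner B is `[BH:8]1OCCO1`, which bears H8 and B8.

Now the surroundings. In partner A, C3 carries the ring with five fluorines, and C1 carries one hydrogen. Partner B is a five-membered ring of boron, two oxygens and two carbons. B8 has two oxygens on it besides H8. So the two alkyne carbons differ: one bears the ring and the other a hydrogen. Open questions for me: how long are the three bonds at the saddle point, which new bond has come further, and which way does charge move?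

Lengths come straight from the structure: the optimised saddle point has lengths of 1.79 Å for C3-B8 and 1.58 Å for C1-H8 and 1.29 Å for B8-H8 at the transition state. For comparison, the ends of the path have B8-H8 at 1.20 Å at the reactant end of the path, then C3-B8 at 1.56 Å at the product end of the path and C1-H8 at 1.09 Å.

Charges are IAO charges and bond orders are Wiberg bond orders in the IAO basis, at B3LYP-D3(BJ)/def2-SVP. Which of the two new bonds has come further? Here the bond order of C1-H8 at the transition state, 0.23, is smaller than that of C3-B8, 0.47, and at the transition state, C3-B8 is further along than C1-H8. Per bond, C3-B8 has covered 49% of the way to its product bond order at the transition state, C1-H8 has covered 24% of the way to its product bond order, and B8-H8 has covered 40% of the way to its product bond order. Where between the two ends does this point lie? On average the three forming and breaking bonds stand at 38% of their change in bond order, and the saddle point is early. Is there an intermediate stage to look for? In the calculation, the path runs in one stage.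

Which partner gives electrons? Between the two, partner A has given up 0.09 e of charge at the transition state, and partner B has taken up 0.09 e of charge at the transition state.

On to energies: energies are given in electronic energy at ωB97M-V/def2-TZVP//B3LYP-D3(BJ)/def2-SVP in the gas phase and a barrier is counted from the complex of the two partners, unless something else is named. What does it cost to bend each partner into shape? For this pair, the electronic distortion energy of partner A at B3LYP-D3(BJ)/def2-SVP in the gas phase, 7.0 kcal/mol, is smaller than that of partner B, 25.3 kcal/mol. How does that combine with the attraction between them? At this stage of the analysis, the 7.0 kcal/mol of electronic energy to distort partner A, the 25.3 kcal/mol of electronic energy to distort partner B and the electronic interaction energy of 0.7 kcal/mol between them add up to the barrier of 33.0 kcal/mol in electronic energy above the separated molecules at B3LYP-D3(BJ)/def2-SVP in the gas phase.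

How high is the climb for the step itself? The calculation gives a barrier of 42.5 kcal/mol in electronic energy above the complex of the two partners at ωB97M-V/def2-TZVP//B3LYP-D3(BJ)/def2-SVP in the gas phase. And where does the step end? Its last figure is a reaction energy of -44.9 kcal/mol in electronic energy between the minima at the two ends of the path at ωB97M-V/def2-TZVP//B3LYP-D3(BJ)/def2-SVP in the gas phase.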